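At the reactant end of the path stands `C=C(/C=C\C)c1ccncc1`, written with labels as `c1cc([C:5](=[CH2:1])/[CH:9]=[CH:8]\[CH3:4])ccn1`. A pyridine ring hangs on C5. C5 is drawn with a double bond to the methylene carbon C1 and a single bond to C9. C9 is drawn with a double bond to C8, and C8 carries the methyl carbon C4, on which H4 sits.

The product is `C=C/C=C(\C)c1ccncc1`, with labels `c1cc(/[C:5]([CH3:1])=[CH:9]/[CH:8]=[CH2:4])ccn1`. Reading one drawing against the other gives the list of changes. H4-C4 breaks and H4-C1 forms, so the hydrogen passes from one end of the five-carbon chain to the other. C4-C8 rises to a double bond and C9-C5 rises to a double bond. C8-C9 drops to a single bond and C5-C1 drops to a single bond. The pyridine ring is drawn alike on both sides.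

Three things are open. Where do H4, C1 and C4 stand along the way? Where on the path does the transition state lie? How high is the barrier?

Two conventions come in here, and they serve for the whole walk: charges are IAO charges and bond orders are Wiberg bond orders in the IAO basis. As for the energies, what follows is electronic energy at B3LYP-D3(BJ)/def2-SVP in the gas phase wherever nothing else is named, with each barrier counted from the minimum at the reactant end of the path.

The place to look near the start of the stretch is the hydrogen, with its old partner C4 on one side and its new partner C1 on the other. In the calculation, 3% into the stretch of the path in which the bonds change, the electronic energy at B3LYP-D3(BJ)/def2-SVP in the gas phase stands at 13.2 kcal/mol above the minimum at the reactant end of the path; H4-C1 is 2.02 Å long (bond order 0.05), H4-C4 is 1.11 Å long (0.90).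

What is the shape of the path between its two ends? The computed bond orders settle this: along the path the bonds change in one stage.

The next thing to look at is the top of the path, and there again the two distances from H4. Where does the hydrogen stand between its two carbons? At this point, 49% into the stretch of the path in which the bonds change, the electronic energy at B3LYP-D3(BJ)/def2-SVP in the gas phase stands at 32.4 kcal/mol above the minimum at the reactant end of the path; H4-C1 is 1.43 Å long (bond order 0.46), H4-C4 is 1.43 Å long (0.46).

How do the two bonds to H4 compare there? By the bond orders, at the transition state, H4-C4 and H4-C1 are about equally far along. The midpoints of the two changes can be placed as well: H4-C4 is half changed at 48% of the stretch of the path in which the bonds change, and H4-C1 is half changed at 50% of that stretch.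

Where does the saddle point lie on the path? On the computed path, the transition state lies at 49% of that stretch. As for its character, judged by how far the bond changes have come, the transition state is central.

How high is the climb? The path itself has a barrier in electronic energy above the minimum at the reactant end of the path at B3LYP-D3(BJ)/def2-SVP in the gas phase that comes to 32.4 kcal/mol. A single-point energy on the same geometries yields a barrier in electronic energy above the minimum at the reactant end of the path at ωB97M-V/def2-TZVP//B3LYP-D3(BJ)/def2-SVP in the gas phase that comes to 37.1 kcal/mol.

What remains is the product side, where the thing to look at is the hydrogen once again, now with C1 as its near partner and C4 as the carbon left on the other side. Close to the end of the stretch, 95% into the stretch of the path in which the bonds change, the electronic energy at B3LYP-D3(BJ)/def2-SVP in the gas phase stands at 14.2 kcal/mol above the minimum at the reactant end of the path; H4-C1 is 1.11 Å long (bond order 0.89), H4-C4 is 2.00 Å long (0.06).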